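`CC[SiH2:5][CH2:2]/[CH:1]=[CH:8]/C>>CC[SiH2:5][C@H:8](C)[CH:1]=[CH2:2]`

`C/[CH:8]=[CH:1]/[CH2:2][SiH2:5]c1ccc([N+](=O)[O-])cc1>>C[C@H:8]([CH:1]=[CH2:2])[SiH2:5]c1ccc([N+](=O)[O-])cc1`

Each of the two reactions drawn here, read from left to right, is a 1,3-silyl shift of an allylsilane.

The single change between the two structures is the group on silicon: an ethyl group in the ethyl member, a 4-nitrophenyl group in the 4-nitrophenyl member. In each reactant, Si5 carries two hydrogens, the varied group and C2, the methylene end of a butenyl chain. That chain runs through C2, C1 and C8 to a terminal methyl group on C8, with a trans double bond between C1 and C8. In both reactions the Si5-C8 bond forms and the Si5-C2 bond breaks. C2-C1 rises to a double bond and C1-C8 drops to a single bond. The varied group sits directly on Si5, the atom that gains one bond and loses one, and its own bond to Si5 is drawn unchanged on both sides. In the ethyl member that bond goes to the methylene carbon of the ethyl group. In the 4-nitrophenyl member it goes to a ring carbon, and the nitro group stands on the opposite ring carbon, away from the reacting atoms. In each product, Si5 keeps its two hydrogens and the varied group and is bonded to C8. C8 bears the methyl group, one hydrogen and C1, and is a stereocentre drawn in one configuration. C1 and C2 form a terminal vinyl group.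

Gaps of 1.0 kcal/mol or less are left uncalled; either member's barrier starts from the reactant at its lowest located minimum; every barrier below is computed at B3LYP-D3(BJ)/def2-SVP in the gas phase; the geometries come from B3LYP-D3(BJ)/def2-SVP for both kinds of energy, the harmonic frequencies from the same level; a free energy here means 298.15 K and an ideal gas at 1 atm for every molecule.

The ethyl member's barrier stands at 52.4 kcal/mol and the 4-nitrophenyl member's at 48.8 kcal/mol in electronic energy; the gap is 3.6 kcal/mol, and the lower barrier is the 4-nitrophenyl member's.

For the ethyl member the barrier in free energy is 51.8 kcal/mol, for the 4-nitrophenyl member it is 49.1 kcal/mol; the 4-nitrophenyl member's is the lower by 2.7 kcal/mol.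

The barriers move by -0.6 kcal/mol for the ethyl member and by +0.3 kcal/mol for the 4-nitrophenyl member between electronic energy and free energy; with its sign, as the 4-nitrophenyl member's barrier less the ethyl member's, the gap reads -3.6 kcal/mol and then -2.7 kcal/mol: a move of 0.9 kcal/mol.

Taking the counted pairs of the class together, 257 pairs of 198 reactions, the sizes of the moves have these medians: 0.4 kcal/mol for a barrier, 0.3 kcal/mol for a gap; for eight of ten gaps the move is 0.6 kcal/mol or less; where the gap is called in electronic energy, in 166 pairs, the order holds in free energy in 153, turns in none and is too close to call in 13; this pair is among those counted.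

If a further pair of this class is in question, carry the gap over from electronic energy to free energy unchanged and allow 0.6 kcal/mol, which covers eight cases of ten; the barriers themselves move somewhat further: 0.4 kcal/mol in the median against 0.3 kcal/mol, less than twice as far; how true the harmonic treatment is lies outside these numbers.

For this pair the gap's move is 0.9 kcal/mol: beyond the 0.6 kcal/mol that covers eight cases of ten; the 4-nitrophenyl member has the lower barrier in electronic energy and in free energy alike: the order holds.

How often such an estimate holds was counted on some computed cases of the class; for further cases it may hold less often.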